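`C[B:1](C)[CH2:2][C:6](c1cc(F)cc(F)c1)=[O:9]`

Let me read the drawing first. B1 carries two methyl groups and C2, a methylene carbon. C2 sits next to C6, the carbonyl carbon. C6 also carries O9 and a phenyl ring with two fluorines. So boron sits on the carbon beside the carbonyl group.

Here is the step: `C[B:1](C)[CH2:2][C:6](c1cc(F)cc(F)c1)=[O:9]>>C[B:1](C)[O:9][C:6](c1cc(F)cc(F)c1)=[CH2:2]`.

The step drawn here, read from left to right, is a 1,3-shift of boron from carbon to oxygen in an alpha-boryl ketone.

I go through the bonds one at a time. B1-O9 forms. B1-C2 breaks. C2-C6 rises to a double bond. C6-O9 drops to a single bond. The product has B1 on O9, with C2 as a methylene end on C6.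

What should this cost? The forecaster reasoned that boron would be a strong Lewis acid and that O9 would coordinate to it easily. The forecaster expected a barrier from two demands on the way: boron would have to rehybridize, and C6 would have to move toward enol character. The forecaster argued that the fluorinated ring would discourage the coordination. The forecaster thought that the same ring would stabilize the developing enolate. The forecaster concluded that these two effects would roughly cancel.

What about the whole step? The forecaster reasoned that the boron-oxygen bond would be much stronger than the boron-carbon bond. It expected the conjugated double bond of the product to help, and it expected the step to run clearly downhill.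

Now I want energies. Energies are given in electronic energy at ωB97M-V/def2-TZVP//B3LYP-D3(BJ)/def2-SVP in the gas phase, unless something else is named, and a barrier is counted from the reactant at its lowest located minimum.

How high is the saddle point? The calculation gives a barrier in electronic energy above the reactant at its lowest located minimum at ωB97M-V/def2-TZVP//B3LYP-D3(BJ)/def2-SVP in the gas phase that comes to 9.3 kcal/mol.

The blind forecast of 26.0 kcal/mol for the barrier in electronic energy above the reactant at its lowest located minimum at ωB97M-V/def2-TZVP//B3LYP-D3(BJ)/def2-SVP in the gas phase lies 16.7 kcal/mol over the calculated value.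

Where do I start counting? I have two zeros to keep apart. The path itself begins at a minimum of its own. From that end I take a barrier in electronic energy above the minimum at the reactant end of the path at ωB97M-V/def2-TZVP//B3LYP-D3(BJ)/def2-SVP in the gas phase that comes to 7.5 kcal/mol.

Next question: what does the method do? I hold the geometries fixed and swap the level. With the saddle point and the minima on both sides kept as optimised at B3LYP-D3(BJ)/def2-SVP, the barrier in electronic energy above the reactant at its lowest located minimum in the gas phase comes to 10.1 kcal/mol at B3LYP-D3(BJ)/def2-SVP, 10.2 kcal/mol at B3LYP-D3(BJ)/6-31G(d), 10.5 kcal/mol at M06-2X/6-311+G(d,p), 10.6 kcal/mol at ωB97X-D/def2-SVP and 9.3 kcal/mol at ωB97M-V/def2-TZVP.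

I take the shifts one by one. Set against B3LYP-D3(BJ)/def2-SVP, B3LYP-D3(BJ)/6-31G(d)//B3LYP-D3(BJ)/def2-SVP moves the barrier, counted from the reactant at its lowest located minimum, by 0.1 kcal/mol, which counts as about the same, both in electronic energy in the gas phase. I go on to the second, where set against B3LYP-D3(BJ)/def2-SVP, M06-2X/6-311+G(d,p)//B3LYP-D3(BJ)/def2-SVP moves the barrier, counted from the reactant at its lowest located minimum, by 0.4 kcal/mol, which counts as about the same, both in electronic energy in the gas phase. I finish with the third, where set against B3LYP-D3(BJ)/def2-SVP, ωB97X-D/def2-SVP//B3LYP-D3(BJ)/def2-SVP moves the barrier, counted from the reactant at its lowest located minimum, by 0.5 kcal/mol, which counts as about the same, both in electronic energy in the gas phase.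

Where does the step lead? I commit to the end of the path now.

The path closes with a reaction energy of -18.0 kcal/mol in electronic energy between the minima at the two ends of the path at ωB97M-V/def2-TZVP//B3LYP-D3(BJ)/def2-SVP in the gas phase.

It also carries a reaction energy of -18.7 kcal/mol in electronic energy between the minima at the two ends of the path at B3LYP-D3(BJ)/def2-SVP in the gas phase.

The step shows a reaction energy of -16.2 kcal/mol in electronic energy between the separate, relaxed molecules of the two sides at ωB97M-V/def2-TZVP//B3LYP-D3(BJ)/def2-SVP in the gas phase.

The blind forecast of -18.0 kcal/mol for the reaction energy in electronic energy between the separate, relaxed molecules of the two sides at ωB97M-V/def2-TZVP//B3LYP-D3(BJ)/def2-SVP in the gas phase lies 1.8 kcal/mol under the calculated value and counts as a hit.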